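The bonds to be made and broken are read off the labelled reaction `C[N:2]([C:1](CC#N)=[O:3])[Si:4](C)(C)C>>C/[N:2]=[C:1](\CC#N)[O:3][Si:4](C)(C)C`: Si4-O3 forms and Si4-N2 breaks. As drawn, from left to right, this step is a 1,3-shift of a silyl group from nitrogen to oxygen.

The reactant, `C[N:2]([C:1](=[O:3])CC#N)[Si:4](C)(C)C`, is a neutral amide. Its carbonyl carbon C1 carries a double bond to O3, a single bond to N2 and a single bond to a methylene carbon. That methylene carbon stands between C1 and a cyano group. The nitrogen N2 has three neighbours: C1, the carbon of a methyl group, and the silicon Si4. Si4 has four neighbours, namely N2 and the carbons of three methyl groups. O3 is terminal in the reactant, bonded to C1 alone. The atoms N2, C1 and O3 make up a chain of three, with Si4 bonded at its nitrogen end.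

Two further bonds of that chain change in the same step: N2-C1 rises to a double bond, and C1-O3 drops to a single bond. The methyl group on N2, the three methyl groups on Si4, and the methylene carbon with its cyano group on C1 stand on both sides of the arrow with their bonds as they were. Reactant and product are isomers, and neither carries a formal charge. In the product, `C/[N:2]=[C:1](\CC#N)[O:3][Si:4](C)(C)C`, O3 bears Si4 and is bonded to two atoms, while N2 has two neighbours, C1 and its methyl carbon.

B3LYP-D3(BJ)/def2-SVP, gas phase, for energies, geometries and harmonic frequencies alike; in this class one molecule passes through the saddle point, and both barriers count from the reactant at its lowest located minimum. The energy that vibrations keep at absolute zero, the zero-point energy, differs between starting point and saddle point: that difference is added. 19.9 kcal/mol in electronic energy, 19.1 kcal/mol with zero-point energy: a correction of -0.8 kcal/mol. In the 104 reactions counted for this class the median correction is -0.5 kcal/mol, four in five from -0.8 kcal/mol to -0.3 kcal/mol. Among these reactions a correction of -0.5 kcal/mol brought the electronic barrier to the one with zero-point energy, within a margin of 0.3 kcal/mol, in at least four cases in five. Here: 19.4 kcal/mol with the median correction, 19.1 kcal/mol by the calculation: 0.3 kcal/mol apart, inside the margin.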